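`c1c[c:7]([c:5]([cH:10]n1)-[c:6]1[c:8]2[n:1]nc(c(N)c2cc[cH:4]1)C(NCCC)=O)[O:3]C`

The pyridine ring is the part that moves here, turning on the C6-C5 bond against the fused bicyclic diazine, and your question was a direct one: what does that turn cost? Start with the drawing, where a benzene ring shares an edge with a diazine ring, and that diazine ring carries an amino group and a propyl amide, both well away from the moving bond.

`c1c[c:7]([c:5]([cH:10]n1)-[c:6]1[c:8]2[n:1]nc(c(N)c2cc[cH:4]1)C(NCCC)=O)[O:3]C`

The motion is a turn around the bond that joins two aromatic rings, through the flat form. Next to the axis, C4 bears a hydrogen, C8 belongs to a fused ring, C10 bears a hydrogen and C7 bears a methoxy group. OrbMol v2 (a neural network potential) yielded both energies and geometries.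

The forecaster studied the drawing alone and reasoned through the passage. In the arrangement the rings pass through, the forecaster saw H10 pointing at the lone pair of N1 and H4 pointing at O3, each a hydrogen meeting an electron-rich atom, and judged this far kinder than the alternative, which pressed the lone pairs of N1 and O3 together. The methyl on O3 was taken to lie in the pyridine plane, pointing away from the moving bond, and the amino and amide groups were set aside as remote and passive, apart from their own internal hydrogen bond. The forecaster still saw short contacts on both sides, set against conjugation across the bond, with the fused ring splaying its neighbouring atoms somewhat. That balance led to a twisted minimum, flattened a little by the weak attractions. The barrier was judged small, the strain being partly repaid by conjugation and by those weak contacts.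

Now for what the calculation found, beginning with the shape of the path. The twist of one ring against the other goes from about 60° at the outset to 0° at the top and to about 60° at the finish. The guess of 50° for the twist at the start was about 10° too narrow. The potential stands in for ωB97M-V/def2-TZVPD. At the top C8 faces C10 and C4 faces C7. At the top the torsion C8-C6-C5-C7 comes to 180°. At the top, where C8 meets C10, N1···H10 is down to 1.98 Å. At the top, where C4 meets C7, H4···O3 is down to 1.91 Å. C6-C5 is 1.51 Å at the top, against 1.48 Å at the outset and 1.48 Å at the finish. The angle C6-C5-C10 goes from 121° at the outset to 122° at the top and to 121° at the finish.

That leaves the answer to your question. The measure is gas-phase electronic energy, from the starting minimum. The path climbs over a barrier of 10.3 kcal/mol. The path started from one initial conformer. The end minus the start comes to 0.0 kcal/mol, and the two count as level. The guess for the barrier, 2.5 kcal/mol, ended up 7.8 kcal/mol too low. Only this passage was computed, not the one that brings C8 past C7.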